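Let us put the step on the board and take our time with it: `CC(C)[S@:9](=[O:1])[S:4][CH2:6]Cc1ccccc1>>CC(C)[S:9][OH:1].c1ccc(C[CH:6]=[S:4])cc1`. On the left, S9 carries an isopropyl group, the doubly bonded oxygen O1 and the sulfur S4. The two sulfurs, S9 and S4, are joined to each other by a single bond as drawn. S4 is joined to C6, and C6 bears a benzyl group, H6 and a second hydrogen. We keep the phenyl ring of the benzyl group on the board, and no bond to it changes. On the right, the former H6 sits on O1 in `CC(C)SO`, and C6 is doubly bonded to S4 in `[S:4]=[CH:6]Cc1ccccc1`, with the benzyl group still on C6.

As drawn, from left to right, this step is a syn elimination of a thiosulfinate over five centres, giving a thiocarbonyl compound and a sulfenic acid.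

Now we read the chain on the left from one end: O1, S9, S4, C6, H6. That makes five atoms, and a bond from H6 back to O1 closes a ring. Two bonds break in this drawing, H6-C6 and S4-S9, and one forms, H6-O1. Across the same arrow, C6-S4 rises to a double bond and S9-O1 drops to a single bond. At the transition state the reacting atoms form a ring of five atoms.

Next we fix the conventions: here the level is B3LYP-D3(BJ)/def2-SVP in the gas phase, energies are told in electronic energy and a barrier is measured from the minimum at the reactant end of the path, save where something else is named. For the bonds, bond orders are Wiberg bond orders in the IAO basis.

Let us follow H6-O1, H6-C6 and S4-S9 along the path. In the calculation, at 25% of the stretch of the path in which the bonds change, the electronic energy at B3LYP-D3(BJ)/def2-SVP in the gas phase is 7.9 kcal/mol above the minimum at the reactant end of the path, with H6-O1 at 1.70 Å (bond order 0.11), H6-C6 at 1.12 Å (0.82), S4-S9 at 2.49 Å (0.63).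

Where does the transition state lie? The transition state is reached at 52% of the stretch of the path in which the bonds change. Judged by how far the bond changes have come at the transition state, 55% on average (under 40% early, over 60% late), the transition state is central; the per cent of the stretch says where it lies on the way, which is another measure.

How high does it stand? The climb comes out as an 18.1 kcal/mol barrier at B3LYP-D3(BJ)/def2-SVP in the gas phase, in electronic energy, above the minimum at the reactant end of the path. Right beside it we write a 29.2 kcal/mol barrier at ωB97M-V/def2-TZVP//B3LYP-D3(BJ)/def2-SVP in the gas phase, in electronic energy, above the minimum at the reactant end of the path.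

Now to the atom in motion, H6. Do H6-C6 and H6-O1 change together or one after the other? Along the path H6-C6 and H6-O1 change together. At the transition state, H6-C6 and H6-O1 are about equally far along.

Where on the stretch does S4-S9 reach half of its change? S4-S9 reaches half of its change at 52% of the stretch of the path in which the bonds change.

Then we go on past the saddle point and look again at H6-O1, H6-C6 and S4-S9. In the computed path, at 98% of the stretch of the path in which the bonds change, the electronic energy at B3LYP-D3(BJ)/def2-SVP in the gas phase is 11.7 kcal/mol above the minimum at the reactant end of the path, with H6-O1 at 0.99 Å (bond order 0.79), H6-C6 at 1.95 Å (0.08), S4-S9 at 2.86 Å (0.16). The calculation gives a 10.4 kcal/mol reaction energy at B3LYP-D3(BJ)/def2-SVP in the gas phase, in electronic energy, between the minima at the two ends of the path. Oxidised sulfur needs a larger basis than def2-SVP. With the geometries unchanged, a better level, ωB97M-V/def2-TZVP, gives this step a reaction energy of +19.5 kcal/mol.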